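On seeing `FC(F)[c:10]1[c:4]([O:6][CH2:7][CH:1]=[CH2:9])[cH:2]c[cH:3][cH:5]1` and `FC(F)[C@:10]1([CH2:9][CH:1]=[CH2:7])[C:4](=[O:6])[CH:2]=C[CH:3]=[CH:5]1`, the forecaster thought of an allyl group moving from the ether oxygen to a ring carbon in one sweep. In the drawn structures C10-C9 forms and O6-C7 breaks. C10 carries the difluoromethyl group already in the reactant, and in the product it holds four carbon substituents, next to a ketone carbon C4.

How high would the barrier be? The forecaster reasoned that the product keeps a cyclohexadienone ring and so lies above the reactant. It reasoned that the benzene ring's special stability would be given up on the way. The forecaster thought that building a quaternary carbon at C10 would add to the cost. A boat arrangement of the reacting atoms was expected to cost some further energy over the chair alternative.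

What of the two partial bonds? The forecaster expected O6-C7 to be stretched but still fairly tight. It expected C10-C9 to be the longer of the two distances, since that bond would join a substituted ring carbon to the allyl end.

Where on the path would the saddle point sit? The forecaster judged that breaking and forming would both be roughly midway, with the cleavage of the carbon-oxygen bond a bit further along. Its guess was a central transition state.

Now the calculation, starting with geometry. Six of the labelled atoms form a ring at the transition state, in a boat shape, and the path has a single stage. The forming bond comes out of the optimised saddle point as a C10-C9 distance of 2.32 Å at the transition state, against a C10-C9 distance of 1.58 Å at the product end of the path. On this distance, the blind forecast of 2.20 Å for C10-C9 at the transition state came out 0.12 Å too short, which counts as a hit.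

The breaking bond starts from an O6-C7 distance of 1.44 Å at the reactant end of the path and the saddle point shows an O6-C7 distance of 2.25 Å at the transition state. The forecast of 1.98 Å for O6-C7 came out 0.27 Å too short.

The next question is what the climb costs. For the energies, what follows is electronic energy at M06-2X/def2-TZVP on geometries from B3LYP-D3(BJ)/def2-SVP in the gas phase wherever nothing else is named, with each barrier counted from the reactant at its lowest located minimum. Across the functionals tried, on the geometries optimised at B3LYP-D3(BJ)/def2-SVP, the saddle point's and those of the minima on both sides, the barrier in electronic energy above the reactant at its lowest located minimum in the gas phase comes to 37.8 kcal/mol at B3LYP-D3(BJ)/def2-SVP, 44.6 kcal/mol at M06-2X/6-311+G(d,p), 40.2 kcal/mol at PBE0-D3(BJ)/def2-TZVP, 44.7 kcal/mol at ωB97M-V/def2-TZVP and 46.3 kcal/mol at M06-2X/def2-TZVP. As to the height of this climb, the blind forecast of 39.0 kcal/mol for the barrier in electronic energy above the reactant at its lowest located minimum at M06-2X/def2-TZVP//B3LYP-D3(BJ)/def2-SVP in the gas phase came out 7.3 kcal/mol too low. The product side is reached with an 11.9 kcal/mol reaction energy in electronic energy between the separate, relaxed molecules of the two sides at M06-2X/def2-TZVP//B3LYP-D3(BJ)/def2-SVP in the gas phase.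

Does a surrounding medium change the climb? In the polar continuum, going from the gas phase to the SMD (solvation model based on density) continuum model of acetonitrile at B3LYP-D3(BJ)/def2-SVP, in electronic energy, lowers the barrier, counted from the reactant at its lowest located minimum, by 1.2 kcal/mol. In the other one, going from the gas phase to the SMD (solvation model based on density) continuum model of toluene at B3LYP-D3(BJ)/def2-SVP, in electronic energy, moves the barrier, counted from the reactant at its lowest located minimum, by 0.5 kcal/mol, which counts as about the same.

How far have the bonds come at the saddle point? A word on definitions: the charges are IAO charges and the bond orders are of Wiberg's kind, in the IAO basis, at B3LYP-D3(BJ)/def2-SVP. The computed structure has C10-C9 with a bond order of 0.31 at the transition state and O6-C7 with a bond order of 0.23. Within the allyl part it has C7-C1 with a bond order of 1.54 and C1-C9 with a bond order of 1.43. On the ring side there are C4-O6 with a bond order of 1.47 and C10-C4 with a bond order of 1.15.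

The oxygen carries -0.38 e on O6 at the reactant end of the path and -0.47 e on O6 at the transition state.

Expressed as progress, C10-C9 stands at 34% of its change in bond order, while O6-C7 stands at 75% of its change in bond order. That puts the cleavage further ahead of the bond formation than the forecaster had guessed. Along the path C10-C9 lags behind O6-C7. Over both bonds, on average the two forming and breaking bonds stand at 55% of their change in bond order at the transition state. Concerning the place of the saddle point on the path, the blind forecast that the transition state would be central holds: this is a central transition state.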